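Which bonds are made and lost in the step `[CH2:3]=[O+:6][O-:7].Brc1ccc([CH:5]=[CH2:9])cc1>>Brc1ccc([C@H:5]2[CH2:3][O:6][O:7][CH2:9]2)cc1`, which molecules stand on its two sides, and what can be carried from it to a further step of its class?

The step drawn here, read from left to right, is a 1,3-dipolar cycloaddition of a carbonyl oxide to an alkene.

C3-C5 forms, joining the carbon of the carbonyl oxide to the alkene carbon that bears the aryl ring. O7-C9 forms, joining the terminal oxygen of the carbonyl oxide to the terminal alkene carbon. C3-O6 drops to a single bond, and C5-C9 drops to a single bond.

Two molecules stand on the left. The carbonyl oxide is the parent one, a chain in which the methylene carbon C3 is doubly bonded to O6 and O6 is singly bonded to O7. O6 bears a formal positive charge and O7 a formal negative charge. The alkene is para-bromostyrene, a benzene ring with a bromine atom para to the vinyl group. C5 is the vinyl carbon with one hydrogen and the aryl ring, and C9 is the methylene end of the vinyl group.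

One molecule stands on the right: a neutral, saturated five-membered ring of three carbon atoms and two oxygen atoms bonded to each other. The para-bromophenyl group stands on C5, which is not a stereocentre; its stereo mark in the drawing arises only from the atom labels.

All energies are electronic energies in the gas phase; one set of geometries, optimised at B3LYP-D3(BJ)/def2-SVP, serves both levels; each reaction energy is taken between the separate, relaxed molecules of the two sides. For this step the calculation gives a reaction energy of -64.6 kcal/mol at B3LYP-D3(BJ)/def2-SVP and of -57.9 kcal/mol at B3LYP-D3(BJ)/def2-TZVP; that is a shift of +6.7 kcal/mol. For this class (241 counted steps), the same change of level shifts the reaction energy by +7.1 kcal/mol in the median, by +6.5 kcal/mol to +8.1 kcal/mol in eight of ten; among those counted, this step lies inside that span. Given a further step of the class, the reaction energy at B3LYP-D3(BJ)/def2-TZVP is estimated as the one at B3LYP-D3(BJ)/def2-SVP plus 7.1 kcal/mol, usually to within 1.0 kcal/mol (how far that span reaches from its median); the margin is on the shift between the two levels alone, not on how accurate either level is. This step by the rule: -64.6 kcal/mol plus 7.1 kcal/mol comes to -57.5 kcal/mol, against -57.9 kcal/mol at B3LYP-D3(BJ)/def2-TZVP, a gap of 0.4 kcal/mol, inside the margin.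

How often such an estimate holds was counted on some computed cases of the class; for further cases it may hold less often.

On the same geometries the more reliable ωB97M-V/def2-TZVP gives this step a reaction energy of -68.9 kcal/mol.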